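Notes to self on one swapped group. Start with the drawing. Both members begin from the azomethine ylide `CC/[CH:1]=[N+:9](/C)[CH2-:5]`, with an ethyl group and a hydrogen on C1, a methyl group on N9 and a bare methylene end at C5. The cyclopropyl member takes the alkyne `C1CC1[C:2]#[CH:3]`, and the methoxy member takes `CO[C:2]#[CH:3]`. In each alkyne C3 is the terminal carbon and carries a hydrogen, while C2 carries the group that varies.

The cyclopropyl reaction as drawn is `CC/[CH:1]=[N+:9](/C)[CH2-:5].C1CC1[C:2]#[CH:3]>>CC[C@@H:1]1[N:9](C)[CH2:5][CH:3]=[C:2]1C1CC1`, and the methoxy one is `CC/[CH:1]=[N+:9](/C)[CH2-:5].CO[C:2]#[CH:3]>>CC[C@H:1]1[N:9](C)[CH2:5][CH:3]=[C:2]1OC`. C1-C2 forms and C5-C3 forms, and the product holds a ring of five atoms with N9 in it. C1-N9 drops to a single bond, and C2-C3 drops from a triple to a double bond. The change therefore sits directly on an atom that gains a bond, and it touches nothing on the ylide.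

From the structures alone, the forecaster reasoned that this ylide should be strongly electron-rich, with no acceptor on its anionic carbon. It judged that the rate should depend mainly on how readily the alkyne accepts electron density. Cyclopropyl was thought to be a weak donor that would leave the triple bond close to unactivated. Methoxy was thought to be a strong lone-pair donor into the triple bond. The forecaster reasoned that this would push up the empty orbital of the alkyne and widen the controlling orbital gap. It also argued that the oxygen would make C3 the electron-rich end, which would be a mismatch with the nucleophilic C5. The forecaster expected the cyclopropyl member to have the lower barrier and put a figure on the gap.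

Unless something else is named, an energy here is an electronic energy at ωB97M-V/def2-TZVP on geometries from B3LYP-D3(BJ)/def2-SVP in the gas phase and a barrier is counted from the separated molecules. The blind forecast that the cyclopropyl member would have the lower barrier does not hold: the barrier in electronic energy above the separated molecules at ωB97M-V/def2-TZVP//B3LYP-D3(BJ)/def2-SVP in the gas phase for the cyclopropyl member, 2.9 kcal/mol, is higher than that for the methoxy member, 1.2 kcal/mol. As to the size of the gap, the blind forecast of 3.5 kcal/mol for the gap by which the cyclopropyl member would lie below the other, both barriers taken in electronic energy above the separated molecules at ωB97M-V/def2-TZVP//B3LYP-D3(BJ)/def2-SVP in the gas phase, came out 5.2 kcal/mol too large. Going from one member to the other, the barrier in electronic energy above the separated molecules at ωB97M-V/def2-TZVP//B3LYP-D3(BJ)/def2-SVP in the gas phase of the cyclopropyl member lies 1.7 kcal/mol above that of the methoxy member.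

Now to the saddle points, where the reacting atoms form a ring of five atoms in each member. The bond orders are of Wiberg's kind, in the IAO basis, at B3LYP-D3(BJ)/def2-SVP. The transition state is early in both members. The group stands on C2, and the bond to ask about next is C1-C2. The two members are about the same in the mean share of their change in bond order that the two forming bonds have made and the share of its change in bond order that C1-C2 has made, all at the transition state. The other forming bond, C5-C3, sits at the terminal end of the alkyne. The share of its change in bond order that C5-C3 has made at the transition state of the methoxy member, 13%, is smaller than that at the transition state of the cyclopropyl member, 20%. Taking each member on its own, at the transition state of the methoxy member, C1-C2 and C5-C3 are about equally far along, and C5-C3 and C1-C2 are about equally far along at the transition state of the cyclopropyl member. On how evenly the forming bonds change, the synchronicity at the transition state of the cyclopropyl member, 0.95, is larger than that at the transition state of the methoxy member, 0.89.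

Then the far side of the step, the five-membered rings as products. Here the reaction energy in electronic energy between the separate, relaxed molecules of the two sides at ωB97M-V/def2-TZVP//B3LYP-D3(BJ)/def2-SVP in the gas phase for the methoxy member, -97.5 kcal/mol, is lower than that for the cyclopropyl member, -85.5 kcal/mol. Last comes the method behind the geometries, where the barrier in electronic energy above the separated molecules at B3LYP-D3(BJ)/def2-SVP in the gas phase for the cyclopropyl member, 0.1 kcal/mol, is higher than that for the methoxy member, -1.3 kcal/mol.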